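At the reactant end of the path stand the two partners of a complex, and every bond is still as drawn on the left of this scheme: `O=C1CC[N+:7](=[CH2:6])[N-:9]1.COC(=O)[CH:1]=[CH2:8]>>COC(=O)[C@H:1]1[N:9]2C(=O)CC[N:7]2[CH2:6][CH2:8]1`. One partner, `[CH2:6]=[N+:7]1CCC(=O)[N-:9]1`, carries a five-membered ring that holds two adjacent nitrogen atoms and a carbonyl group. N7 bears the formal positive charge and a double bond to the methylene carbon C6, while N9 bears the formal negative charge and is bonded to the carbonyl carbon. The other partner, `[CH2:8]=[CH:1]C(=O)OC`, is an alkene with a terminal methylene carbon, C8, and an inner carbon, C1, which carries the ester group.

The step drawn here, read from left to right, is a 1,3-dipolar cycloaddition of an azomethine imine to an alkene.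

Reading the two sides of the arrow, C6 must bond to C8 and N9 must bond to C1: C6-C8 forms and N9-C1 forms. C6-N7 drops to a single bond, and C8-C1 drops to a single bond. The drawn product, `COC(=O)[C@@H:1]1[CH2:8][CH2:6][N:7]2CCC(=O)[N:9]12`, holds two five-membered rings that share a nitrogen-nitrogen bond. The ester group stays on C1. The transition state on this path is endo, and s-cis at the carbonyl group on C1. What the drawing leaves open is where along the path the energy peaks and in what sequence these changes occur.

For what comes, here the level is B3LYP-D3(BJ)/def2-SVP in the gas phase, energies are told in electronic energy and a barrier is measured from the complex of the two partners, save where something else is named. Likewise, by bond order is meant the Wiberg bond order in the IAO basis, by charge the IAO charge.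

The atoms to watch are C6 with C8 and N9 with C1: at 24% of the stretch of the path in which the bonds change, the electronic energy at B3LYP-D3(BJ)/def2-SVP in the gas phase is 7.6 kcal/mol above the complex of the two partners, with C6-C8 at 2.24 Å (bond order 0.27), N9-C1 at 2.54 Å (0.14).

Where does the transition state lie? The transition state lies at 36% of the stretch of the path in which the bonds change. In the calculation, this saddle point carries a barrier that comes to 9.2 kcal/mol in electronic energy above the complex of the two partners at B3LYP-D3(BJ)/def2-SVP in the gas phase. On the same geometry, a second evaluation yields a barrier that comes to 13.0 kcal/mol in electronic energy above the complex of the two partners at ωB97M-V/def2-TZVP//B3LYP-D3(BJ)/def2-SVP in the gas phase.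

Do C6-C8 and N9-C1 change together or one after the other? Along the path C6-C8 changes before N9-C1. In the calculation, C6-C8 is half changed at 37% of the stretch of the path in which the bonds change, and N9-C1 is half changed at 67% of that stretch. Along the path the bonds change in one stage.

C6 and C8 remain in view at another point, with N9 and C1 beside them: at 51% of the stretch of the path in which the bonds change, the electronic energy at B3LYP-D3(BJ)/def2-SVP in the gas phase is 5.0 kcal/mol above the complex of the two partners, with C6-C8 at 1.74 Å (bond order 0.77), N9-C1 at 2.35 Å (0.34). The path goes on beyond the point at 51% of that stretch: the energy there is still 31.1 kcal/mol above the minimum at the product end of the path. As computed, the step as a whole comes to a -26.1 kcal/mol reaction energy in electronic energy between the minima at the two ends of the path at B3LYP-D3(BJ)/def2-SVP in the gas phase.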